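`Fc1ccc([C:8]#[N+:6][CH2-:5])cc1.C[N:1]=[CH2:9]`

A para-fluorophenyl group sits on C8 and a methyl group sits on N1 in `Fc1ccc([C:8]#[N+:6][CH2-:5])cc1.C[N:1]=[CH2:9]>>C[N:1]1[CH2:5][N:6]=[C:8](c2ccc(F)cc2)[CH2:9]1`. As drawn, from left to right, this step is a 1,3-dipolar cycloaddition of a nitrile ylide to an imine. The ylide is a chain of three atoms, C5, N6 and C8. C5 is a methylene end with two hydrogens and a formal negative charge. N6 carries the formal positive charge and has no substituent beyond its two neighbours in the chain. The carbon-nitrogen triple bond of the ylide runs from N6 to the aryl-bearing carbon. The imine brings a double bond between N1 and C9, and C9 is a methylene end with two hydrogens. Two bonds form. C8-C9 joins the aryl-bearing end of the ylide to the imine carbon. C5-N1 joins the methylene end of the ylide to the imine nitrogen. C9-N1 drops to a single bond. The triple bond of the ylide is drawn as a double bond in the product, and the product carries no formal charges. The new ring has five atoms, two of them nitrogen. The level is B3LYP-D3(BJ)/def2-SVP throughout, and the kind of energy is electronic; as its zero a barrier has the separated molecules; nothing was optimised in a solvent model: the gas-phase geometries are kept, and the energy in such a model is computed on them as they are. This step has a barrier of 2.5 kcal/mol in the gas phase and one of 3.3 kcal/mol in a conductor-like polarizable continuum model of toluene: the change of medium shifts the barrier by +0.8 kcal/mol. Looking at all 31 counted steps of this class, the median of the shifts is +0.9 kcal/mol, and +0.4 kcal/mol to +1.6 kcal/mol is the span of eight in ten; this step belongs to those counted and lies within that span. As for a further step of this class, add 0.9 kcal/mol to its barrier in the gas phase to estimate the one in the conductor-like model of toluene; the margin that goes with the estimate is 0.7 kcal/mol, the farthest that the span runs from its median; what the margin covers is the shift's spread among the counted steps, not a model's error; the margin of this class is larger than half of its median shift (0.7 kcal/mol against 0.9 kcal/mol): in eight of ten counted steps the barrier shifts the same way, by +0.4 kcal/mol at one end and +1.6 kcal/mol at the other, so the class gives the direction and not the size. This step's barrier by the rule is 2.5 kcal/mol plus 0.9 kcal/mol, which is 3.4 kcal/mol; the barrier computed in the conductor-like model of toluene is 3.3 kcal/mol, so that 0.1 kcal/mol lies between the two, inside the margin; with nothing added the gap would be 0.8 kcal/mol.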